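`c1coc([C:10]2=[CH:9][CH2:1][CH2:12][CH:5]=[CH:13]2)c1.[CH2:7]=[CH2:11]`

The bonds to be made are H1-C7 and H12-C11, the bonds to be broken H1-C1 and C12-H12, all four read off this reaction: `c1coc([C:10]2=[CH:9][CH2:1][CH2:12][CH:5]=[CH:13]2)c1.[CH2:7]=[CH2:11]>>c1coc(-[c:10]2[cH:13][cH:5][cH:12][cH:1][cH:9]2)c1.[CH3:7][CH3:11]`. The step drawn here, read from left to right, is a transfer of two hydrogens from a dihydroarene to an alkene, drawn as one step.

What are the two molecules? One is `[CH:5]1=[CH:13][C:10](c2ccco2)=[CH:9][CH2:1][CH2:12]1`, a six-membered carbon ring whose atoms run C10, C9, C1, C12, C5, C13 and back to C10. Its double bonds are C10-C9 and C5-C13, and C1 and C12 are two neighbouring methylene groups. The other is ethene, `[CH2:7]=[CH2:11]`, with the double bond C7-C11.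

What stands on the reacting atoms? C1 bears H1 and a second hydrogen, and C12 bears H12 and a second hydrogen. C9, C5 and C13 bear one hydrogen each. C10 bears no hydrogen: a furan ring is bonded to it through the furan carbon next to oxygen. C7 and C11 bear two hydrogens each and no other group.

Where do the two hydrogens go? H1-C1 breaks and H1-C7 forms. C12-H12 breaks and H12-C11 forms. The two hydrogens thus come from neighbouring ring carbons and end on the two carbons of one double bond, and C7-C11 drops to a single bond.

What becomes of the ring? C1-C12, C1-C9 and C12-C5 gain double-bond character, and C5-C13 and C10-C9, drawn double in the reactant, become bonds of a benzene ring. That ring is the new feature of `[cH:12]1[cH:5][cH:13][c:10](-c2ccco2)[cH:9][cH:1]1`, where each ring carbon bears one hydrogen, apart from C10, which bears the furan ring. The bonds within the furan ring stand nowhere among those that change. The second product is ethane, `[CH3:7][CH3:11]`, with three hydrogens on each of C7 and C11.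

Counted from the separated molecules; in this class two molecules meet at the saddle point; all at B3LYP-D3(BJ)/def2-SVP in the gas phase, the geometries and harmonic frequencies too. Added here is the change in zero-point energy, the energy that a molecule's vibrations keep even at absolute zero. A correction of -2.3 kcal/mol leads from 22.9 kcal/mol in electronic energy to 20.6 kcal/mol with zero-point energy. In the 33 reactions counted for this class the median correction is -3.2 kcal/mol, four in five from -3.5 kcal/mol to -2.4 kcal/mol. For a further reaction of the class: its electronic barrier less 3.2 kcal/mol, margin 0.8 kcal/mol: enough in at least four of five counted reactions. 22.9 kcal/mol less 3.2 kcal/mol leaves 19.7 kcal/mol; computed: 20.6 kcal/mol; the gap, 0.9 kcal/mol, lies outside the margin. This step's electronic barrier is better taken from ωB97M-V/def2-TZVP, which on the same geometries gives 34.2 kcal/mol.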